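What actually happens, bond by bond, in this reaction: `CCOC(=O)C(C)(C)[C:5]#[CH:7].C[S:9][OH:4]>>CCOC(=O)C(C)(C)/[CH:5]=[CH:7]/[S@:9](C)=[O:4]`?

Let us begin with the frontier orbitals, and with who is who. Partner A is `[CH:7]#[C:5]C(C)(C)C(=O)OCC`, which bears C5 and C7, and partner B is `C[S:9][OH:4]`, which bears O4, H4 and S9. The calculation places the HOMO of partner A at -7.2 eV at B3LYP-D3(BJ)/def2-SVP and the LUMO of partner A at -0.1 eV at B3LYP-D3(BJ)/def2-SVP. The second molecule brings the HOMO of partner B at -6.1 eV at B3LYP-D3(BJ)/def2-SVP, next to the LUMO of partner B at -0.1 eV at B3LYP-D3(BJ)/def2-SVP. Which filled orbital lies closer to which empty one? Here the gap from the HOMO of partner A to the LUMO of partner B at B3LYP-D3(BJ)/def2-SVP, 7.1 eV, is larger than the gap from the HOMO of partner B to the LUMO of partner A at B3LYP-D3(BJ)/def2-SVP, 6.0 eV.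

The step drawn here, read from left to right, is a syn addition of a sulfenic acid to an alkyne over five centres, giving the vinyl sulfoxide.

Now read the drawn structures atom by atom. Two bonds form, C5-H4 and C7-S9, and one breaks, O4-H4. The hydrogen H4 leaves O4 for C5, and the sulfur S9 attaches to C7. C5-C7 is drawn triple in partner A and double in the product, and O4-S9 is drawn single in partner B and double in the product. C7 is the terminal carbon of the alkyne and carries its own hydrogen. C5 carries the carbon with two methyl groups and the ester group. The sulfur keeps its methyl group and its oxygen.

One convention for what comes: charges are IAO charges and bond orders are Wiberg bond orders in the IAO basis, at B3LYP-D3(BJ)/def2-SVP.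

Several questions are open now. How long are the three bonds at the transition state? How far has each one come there? Does the hydrogen transfer run apart from the attack of sulfur, or along the same stretch of the path? Which way does charge go? How high is the barrier, and where does the step end?

Take the geometry. The optimised saddle point shows 1.44 Å for C5-H4 and 2.35 Å for C7-S9 and 1.16 Å for O4-H4 at the transition state. As for the progress of each bond, C5-H4 stands at 38% of its change in bond order, C7-S9 stands at 46% of its change in bond order, and O4-H4 stands at 38% of its change in bond order. On average the three forming and breaking bonds stand at 41% of their change in bond order. The transition state is central.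

Now the hydrogen, the atom in transit. O4-H4 and C5-H4 are about equally far along at the transition state, and along the path O4-H4 and C5-H4 change together. Does the whole change run in a single sweep? The path runs in one stage.

What moves at the saddle point itself? The structure has a single imaginary frequency of 980i cm-1, and C5-H4 makes up 55% of the stretching of the three forming and breaking bonds in the imaginary mode. In that same mode, O4-H4 makes up 44% of the stretching of the three forming and breaking bonds in the imaginary mode, while C7-S9 makes up 1% of the stretching of the three forming and breaking bonds in the imaginary mode.

Which partner gives electrons? Partner B has given up 0.17 e of charge at the transition state, and partner A has taken up 0.17 e of charge at the transition state.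

That leaves the energy. Unless the sentence names something else, read every energy as electronic energy at ωB97X-D/def2-SVP on geometries from B3LYP-D3(BJ)/def2-SVP in the gas phase and every barrier as measured from the complex of the two partners. Reaching the saddle point takes a barrier of 22.5 kcal/mol at ωB97X-D/def2-SVP//B3LYP-D3(BJ)/def2-SVP in the gas phase, in electronic energy, above the complex of the two partners. The step closes with a -15.9 kcal/mol reaction energy at ωB97X-D/def2-SVP//B3LYP-D3(BJ)/def2-SVP in the gas phase, in electronic energy, between the minima at the two ends of the path. Oxidised sulfur needs a larger basis than def2-SVP. ωB97X-D/def2-SVP puts this step's reaction energy too high: on the same geometries ωB97M-V/def2-TZVP gives -23.6 kcal/mol.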